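`Clc1ccc(/[CH:5]=[S+:7]/[O-:8])cc1.C[C:3]#[CH:6]`

The ring of atoms in which the bonds change has five members at the saddle point, C5, S7, O8, C3 and C6, and these labels stand in the reaction `Clc1ccc(/[CH:5]=[S+:7]/[O-:8])cc1.C[C:3]#[CH:6]>>C[C:3]1=[CH:6][C@H:5](c2ccc(Cl)cc2)[S:7][O:8]1`. As drawn, from left to right, this step is a 1,3-dipolar cycloaddition of a sulfine (a thiocarbonyl oxide) to an alkyne. The sulfine `Clc1ccc(/[CH:5]=[S+:7]/[O-:8])cc1` holds three of these atoms in an open chain, C5, S7 and O8. C5 bears one hydrogen and a para-chlorophenyl ring, with the chlorine opposite the point of attachment on the benzene ring. A double bond joins C5 to S7, and a single bond joins S7 to O8. S7 carries a formal positive charge and O8 a formal negative charge. The alkyne `C[C:3]#[CH:6]` is propyne: C3 bears the methyl group, C6 bears the terminal hydrogen, and a triple bond joins them. Two bonds form. C5-C6 forms between the aryl-bearing carbon of the sulfine and the terminal carbon of the alkyne. O8-C3 forms between the negatively charged oxygen and the methyl-bearing carbon of the alkyne. C5-S7 drops to a single bond. C6-C3 drops to a double bond. The para-chlorophenyl ring and the methyl group take part in none of these changes as drawn. The product `C[C:3]1=[CH:6][C@H:5](c2ccc(Cl)cc2)[S:7][O:8]1` is a five-membered ring of three carbons, one sulfur and one oxygen. Its two formal charges are gone, C5 is a stereocentre drawn in one configuration, and the methyl group stands on a ring carbon that also bears O8. Both barriers count from the separated molecules, at B3LYP-D3(BJ)/def2-SVP in the gas phase, with geometries and harmonic frequencies of that level; in this class two molecules meet at the saddle point. Zero-point energy is what a molecule's vibrations keep at absolute zero; a barrier takes in its change from starting point to saddle point. 9.6 kcal/mol in electronic energy, 10.7 kcal/mol with zero-point energy: a correction of +1.1 kcal/mol. Four in five of 615 counted reactions of the class show a correction from +0.7 kcal/mol to +1.3 kcal/mol, median +1.0 kcal/mol. What to try on a further reaction of the class: add 1.0 kcal/mol, allow a margin of 0.3 kcal/mol; at least four cases in five stayed inside that. For this reaction the sum is 10.6 kcal/mol, the computed barrier 10.7 kcal/mol: a gap of 0.1 kcal/mol, inside the margin.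

How often such an estimate holds was counted on some computed cases of the class; for further cases it may hold less often.

Oxidised sulfur needs a larger basis than def2-SVP. B3LYP-D3(BJ)/def2-SVP puts this step's electronic barrier too low: on the same geometries ωB97M-V/def2-TZVP gives 18.3 kcal/mol.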